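Trust nothing but the drawing to begin with. The step reads `CC(C)/[CH:6]=[S+:4]/[O-:3].Fc1ccccc1[CH:9]=[CH2:7]>>CC(C)[C@@H:6]1[S:4][O:3][CH2:7][C@@H:9]1c1ccccc1F`.

Take the left partner atom by atom. C6 carries an isopropyl group and one hydrogen, and a double bond joins it to S4. S4 bears the formal positive charge, and O3, bonded to S4, bears the formal negative charge. The right partner is an alkene. Its inner carbon, C9, carries one hydrogen and an aromatic ring with a fluorine on the ring carbon next to the point of attachment. Its outer carbon, C7, is a methylene end. As drawn, from left to right, this step is a 1,3-dipolar cycloaddition of a sulfine (a thiocarbonyl oxide) to an alkene.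

What must change can be read off the two sides. Two bonds form: C6-C9 joins the carbon with the isopropyl group to the carbon with the aromatic ring, and O3-C7 joins the oxygen to the methylene end. C6-S4 drops to a single bond, and C9-C7 drops to a single bond. The product as drawn holds a five-membered ring. Walking round it, one meets C6, S4, O3, C7 and C9. S4 carries no formal charge on the right, and neither does O3. The isopropyl group and the aromatic ring stand on neighbouring ring carbons.

A drawing holds no energies, and for those the calculation has to speak. What follows is electronic energy at B3LYP-D3(BJ)/def2-SVP in the gas phase wherever nothing else is named, with each barrier counted from the complex of the two partners. The bond orders are of Wiberg's kind, in the IAO basis.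

How far apart do C6 and C9 stand on the climb, and O3 and C7? At 27% of the stretch of the path in which the bonds change the electronic energy at B3LYP-D3(BJ)/def2-SVP in the gas phase is 10.9 kcal/mol above the complex of the two partners, with C6-C9 at 2.55 Å (bond order 0.12), O3-C7 at 2.28 Å (0.16).

Where on the way to C6-C9 and O3-C7 does the transition state lie? The transition state comes at 51% of the stretch of the path in which the bonds change. Is that early or late for the atoms C6, C9, O3 and C7? Judged by how far the bond changes have come, the transition state is early. Along the path the bonds change in one stage.

How high is the saddle point that C6-C9 and O3-C7 must pass? The climb comes out as a 15.7 kcal/mol barrier in electronic energy above the complex of the two partners at B3LYP-D3(BJ)/def2-SVP in the gas phase, and as a 24.0 kcal/mol barrier in electronic energy above the complex of the two partners at ωB97M-V/def2-TZVP//B3LYP-D3(BJ)/def2-SVP in the gas phase.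

And on the far side of the saddle point, what lengths do C6-C9 and O3-C7 show? At 99% of the stretch of the path in which the bonds change the electronic energy at B3LYP-D3(BJ)/def2-SVP in the gas phase is 17.9 kcal/mol below the complex of the two partners, with C6-C9 at 1.75 Å (bond order 0.89), O3-C7 at 1.47 Å (0.94).

At 99% of that stretch the path is not yet at its end: the energy there lies 11.9 kcal/mol above the minimum at the product end of the path. Over the whole path the calculation finds a reaction energy of -29.8 kcal/mol in electronic energy between the minima at the two ends of the path at B3LYP-D3(BJ)/def2-SVP in the gas phase. Oxidised sulfur needs a larger basis than def2-SVP. B3LYP-D3(BJ)/def2-SVP puts this step's reaction energy too low: on the same geometries ωB97M-V/def2-TZVP gives -23.6 kcal/mol.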